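How high is the barrier for this step? Let me start from the drawing. `[Pd:6]<-1([Br:5])(<-[CH:3](=[CH2:7]1)C(=O)[O:4]C)([c:2]1cc(cnc1[NH:8]c1nc(cs1)-c1ncccc1)C(F)(F)F)<-[P:1](C)(C(C)(C)C)C(C)(C)C>>[Pd:6]<-1([C@H:3](C([O:4]C)=O)[CH2:7][c:2]21c(ncc(C(F)(F)F)c2)[NH:8]c1scc(-c2ncccc2)n1)([Br:5])<-[P:1](C(C)(C)C)(C)C(C)(C)C`. Behind energies and geometries stands OrbMol v2 (a neural network potential). Reading the metal first: Pd6 carries C2 of a pyridine ring, and that ring has a trifluoromethyl group and, on the carbon next to C2, an amine nitrogen bearing H8. That nitrogen also links to a thiazole, which carries another pyridine. At the start Pd6 holds di-tert-butylmethylphosphine and bromide. The last site holds methyl acrylate through C3 and C7; C3 carries the ester, O4 is its methoxy oxygen, and C7 is the methylene end of the alkene. What happens here is the shift of an aryl carbon from palladium to a bound alkene. As drawn, C2-C7 forms, Pd6-C7 breaks, C3-C7 drops from a double to a single bond and Pd6-C2 loosens. In the end drawing, C3 is bonded to Pd6, the ester and C7, while C7 is bonded to C2.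

Some things the drawing leaves open. Which groups stand opposite each other on the metal? At the start C2 stands across Pd6 from Br5, at the end C3 from P1, and no rearranged form was computed. Does the alkene need to turn before the step? The alkene starts in the plane of the other ligands, so no turn from an upright form is in the barrier. What becomes of C2 on the metal once it is bonded to C7? At the end C2 still fills a site on Pd6, and the drawing gives this looser hold as an arrow.

Now the geometry, starting with the carbons that join. C2-C7 comes to 1.97 Å at the saddle, against 2.67 Å at the start and 1.52 Å at the end. At the transition state C3-C7 reads 1.42 Å; it is 1.35 Å at the start and 1.52 Å at the end. Next, the contacts around the metal. Pd6-C2 is 2.02 Å at the start and 2.12 Å at the transition state, and Pd6-C7 moves from 2.42 Å through 2.40 Å at the transition state to 2.71 Å. At the transition state Pd6-C3 is 2.13 Å, at the end 2.06 Å. Pd6-P1 is 2.32 Å at the start, 2.36 Å in the transition state and 2.46 Å at the end. Pd6-Br5 is 2.46 Å in the transition structure, against 2.51 Å at the start and 2.43 Å at the end. Does H8 stay in reach of O4 along the way? H8···O4 stands at 2.0 Å at the transition state, against 2.2 Å at the start and 1.9 Å at the end.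

OrbMol v2 aims to copy ωB97M-V/def2-TZVPD; a small network taught at that level on similar steps corrected the electronic energies. On to the energies. The zero is the first minimum, with gas-phase electronic energy. The step passes through a saddle point 11.6 kcal/mol above the start. The barrier is that of one initial conformer. The profile also holds a return barrier of 16.3 kcal/mol. Counted from the start, the final form is 4.7 kcal/mol lower.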